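What could the forecaster see, and what not? It had the drawn structures, `[CH2:5]=[CH2:3]` and `N[CH2:6][C:2](N)(O)[OH:8]` on one side, `NC(=O)O` and `CCCN` on the other, and the list of bonds that change. It had no geometry and no energy of the saddle point.

The drawings alone say this much. H8-C5 forms and C6-C3 forms, while O8-H8 breaks and C2-C6 breaks. The reacting atoms make a ring of six at the transition state. In the product C2-O8 is drawn as a double bond and C3-C5 as a single bond.

What has to be known for a barrier? The forecaster reasoned that a carbon atom handed over inside a bent ring of six should overlap poorly through its directional orbital. It reasoned that the carbon leaving C2 would have no stabilisation of its own, so the barrier should stand above that of an ordinary transfer of hydrogen alone; that premise is mistaken, since the amino group on C6 can stabilise radical or cationic character there. For the position, the forecaster argued that the release of energy should place the saddle point before the middle, but that the need to break the carbon-carbon bond ahead of the carbonyl group would pull it back, and the guess was central. For the lengths, the forecaster pictured the new carbon-carbon contact as long and only partly made. It thought that the oxygen-hydrogen bond would be stretched only somewhat, since the hydrogen transfer was expected to be the less advanced of the two events.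

Now the geometry. The calculation gives 1.33 Å for H8-C5 and 2.53 Å for C6-C3 and 1.25 Å for O8-H8 and 2.29 Å for C2-C6 at the transition state.

A length alone does not say how much of a bond is there, and a second measure is needed. Here by bond order is meant the Wiberg bond order in the IAO basis, by charge the IAO charge, at B3LYP-D3(BJ)/def2-SVP on the data set's geometries. At the saddle point the calculation finds a C6-C3 bond order of 0.33 at the transition state and a C2-C6 bond order of 0.36. On these two carbon-carbon bonds: C2-C6 is further along than C6-C3 at the transition state. For the hydrogen the calculation finds an O8-H8 bond order of 0.41 at the transition state and an H8-C5 bond order of 0.44. What of the four as a group? By the calculation, the four forming and breaking bonds have made 48% of their change in bond order on average.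

How high is the saddle point? A convention comes before any energy: energies are given in electronic energy at B3LYP-D3/TZVP in the gas phase, unless something else is named, and a barrier is counted from the separate reactants, each as the data set optimised it on its own. The RGD1 data set reports no path followed from this saddle point at a DFT level; it assigned the saddle point to this reaction with a trained classifier; the energies, at B3LYP-D3/TZVP, are the set's own, and the bond orders and charges are ours, at B3LYP-D3(BJ)/def2-SVP on the set's geometries. The calculation gives a barrier of 73.1 kcal/mol in electronic energy at B3LYP-D3/TZVP in the gas phase (above the separate reactants, each as the data set optimised it on its own). For the two sides it gives a reaction energy in electronic energy at B3LYP-D3/TZVP in the gas phase (between the molecules of the two sides, each as the data set optimised it on its own) that comes to -28.8 kcal/mol. The way back then has a reverse barrier of 101.9 kcal/mol in electronic energy at B3LYP-D3/TZVP in the gas phase (above the separate products, each as the data set optimised it on its own).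

The items remain to be taken one at a time. On the height: the blind forecast of 45.0 kcal/mol for the barrier in electronic energy at B3LYP-D3/TZVP in the gas phase (above the separate reactants, each as the data set optimised it on its own) came out 28.1 kcal/mol too low. On the place of the saddle point: the blind forecast that the transition state would be central holds: the transition state is central. On the new carbon-carbon contact: the blind forecast of 2.20 Å for C6-C3 at the transition state came out 0.33 Å too short. On the bond from oxygen to hydrogen: the forecast of 1.15 Å for O8-H8 came out 0.10 Å too short, which counts as a hit.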